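`CC(=O)O[C@@H:5](C)[C:8](=O)[CH:1]=[N+:7]=[N-:4]`

The reacting atoms of this step lie along a chain of three carbons and two nitrogens: C5 carries the acetate group and a methyl group, C8 is a ketone carbon, and C1, with one hydrogen, is the carbon of a diazo group that ends in N7 and N4. The reaction as drawn is `CC(=O)O[C@@H:5](C)[C:8](=O)[CH:1]=[N+:7]=[N-:4]>>CC(=O)O[C@@H:5](C)[CH:1]=[C:8]=O.[N:7]#[N:4]`.

The step drawn here, read from left to right, is a Wolff rearrangement.

What stands on each side? On the left stands one molecule, the diazo ketone `CC(=O)O[C@@H:5](C)[C:8](=O)[CH:1]=[N+:7]=[N-:4]`, neutral overall, with a positive formal charge on N7 and a negative one on N4. On the right stand two molecules, the ketene `CC(=O)O[C@@H](C)C=C=O` and molecular nitrogen `N#N`.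

Which bonds are new, and which are gone? C5-C1 forms, a bond absent on the left. C5-C8 breaks. C1-N7 breaks as well, leaving N7 and N4 as a separate molecule.

What becomes of the bonds between atoms that stay joined? C8-C1 rises to a double bond. N7-N4 rises to a triple bond, and the formal charges on N7 and N4 are gone on the right.

How are the carbons arranged on each side? On the left C8 stands between C5 and C1; on the right C1 stands between C5 and C8. C5 is a stereocentre on both sides, and the drawing gives C1 the place at C5 that C8 held on the left.

Geometries, harmonic frequencies and energies are all computed at B3LYP-D3(BJ)/def2-SVP in the gas phase; the two reaction energies told here are taken between the separate, relaxed molecules of the two sides, as the product side's energy less the reactant side's; the class is one in which one molecule becomes two. For this step the calculation gives a reaction energy of -24.1 kcal/mol in electronic energy and of -26.9 kcal/mol with zero-point energy: its correction is -2.8 kcal/mol. The correction is a change in zero-point energy, the energy that every vibration keeps even at absolute zero: two molecules made from one have fewer vibrations together than the one had. Leaving the class aside and counting all 8,144 computed steps in which one molecule becomes two, none larger than 24 non-hydrogen atoms, the median correction is -3.8 kcal/mol, four in five from -5.0 kcal/mol to -2.4 kcal/mol; without a class to go by, the estimate is the electronic reaction energy less 3.8 kcal/mol, give or take 1.4 kcal/mol. The 110 steps counted for this class have their median correction at -2.9 kcal/mol, and four in five of the corrections lie between -3.0 kcal/mol and -2.7 kcal/mol; the step told here stands inside that range. The finer rule puts the reaction energy with zero-point energy of a further step of the class at its electronic reaction energy less 2.9 kcal/mol, margin 0.2 kcal/mol (how far that range reaches from its median); neither margin says how accurate a reaction energy is at this level: each measures the spread of the correction. The coarser rule, worked on this step, gives -27.9 kcal/mol where the calculation has -26.9 kcal/mol: 1.0 kcal/mol apart, inside the coarser rule's margin of 1.4 kcal/mol. Worked with the class's median, -24.1 kcal/mol less 2.9 kcal/mol comes to -27.0 kcal/mol, 0.1 kcal/mol from the computed -26.9 kcal/mol, inside the class's margin of 0.2 kcal/mol; the nearer estimate is the class's. With the geometries unchanged, a better level, ωB97M-V/def2-TZVP, gives this step an electronic reaction energy of -36.2 kcal/mol.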